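Let us begin with what stands on the board. In `C[C:7]#[N+:1][O-:4]` a methyl group sits on C7, N1 lies between C7 and O4, and O4 at the end of the chain bears the formal negative charge. In `CO/[CH:9]=[CH:3]/[N+](=O)[O-]` the double bond joins C9 and C3, with a methoxy group on C9 and a nitro group on C3.

We have two ends on one molecule and two ends on the other, and they can meet in two ways. On the nitro-bearing carbon at carbon path, C7 bonds to C3 and O4 bonds to C9: `C[C:7]#[N+:1][O-:4].CO/[CH:9]=[CH:3]/[N+](=O)[O-]>>CO[C@H:9]1[O:4][N:1]=[C:7](C)[C@@H:3]1[N+](=O)[O-]`. On the nitro-bearing carbon at oxygen path the partners swap, and C7 bonds to C9 while O4 bonds to C3: `C[C:7]#[N+:1][O-:4].CO/[CH:9]=[CH:3]/[N+](=O)[O-]>>CO[C@H:9]1[C:7](C)=[N:1][O:4][C@@H:3]1[N+](=O)[O-]`. Each product is a five-membered ring built from C7, N1, O4, C3 and C9. In one ring the methoxy-bearing C9 ends up next to O4 and the nitro-bearing C3 next to C7; in the other ring these neighbours are exchanged. Two bonds form on either path, N1-C7 drops from a triple to a double bond, and C3-C9 drops to a single bond.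

We also have a forecast, made from these structures alone. The forecaster reasoned that the methoxy oxygen would push electron density through C9 onto C3 and that the nitro group would pull it out of C3. The forecaster inferred that C3 would be rich in the occupied frontier orbital and that C9 would be partially positive. The forecaster thought that the empty orbital of the nitrile oxide would be concentrated on C7 and that the negative O4 would be drawn to C9. The forecaster argued that C7 bonding to C3 would give the best orbital match and that the electrostatics would point the same way. The forecaster judged that the rival path would put O4 on the carbon richest in electrons and C7 on the carbon least wanting a new bond. The forecaster expected that the nitro-bearing carbon at carbon path would have the lower barrier. The forecaster expected that a clear difference would separate the two transition states.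

Our convention for the energies: barriers are counted from the separated molecules; unless something else is named they are given in electronic energy, in the gas phase, at ωB97M-V/def2-TZVP//B3LYP-D3(BJ)/def2-SVP. On the ordering of the two paths, the blind forecast that the nitro-bearing carbon at carbon path would have the lower barrier holds: the barrier in electronic energy above the separated molecules at ωB97M-V/def2-TZVP//B3LYP-D3(BJ)/def2-SVP in the gas phase on the nitro-bearing carbon at oxygen path, 17.7 kcal/mol, is higher than that on the nitro-bearing carbon at carbon path, 10.5 kcal/mol. The blind forecast of 3.0 kcal/mol for the gap by which the nitro-bearing carbon at carbon path would lie below the other, both barriers taken in electronic energy above the separated molecules at ωB97M-V/def2-TZVP//B3LYP-D3(BJ)/def2-SVP in the gas phase, came out 4.2 kcal/mol too small.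

With those heights on the board, we walk each path to its saddle point. At each transition state the reacting atoms form a ring of five atoms. We need a measure of progress too: by bond order is meant the Wiberg bond order in the IAO basis, at B3LYP-D3(BJ)/def2-SVP. The optimised structure on the path that joins C7 to C3 has C7-C3 at 2.19 Å and O4-C9 at 2.24 Å at the transition state of the nitro-bearing carbon at carbon path. C7-C3 stands at 30% of its change in bond order, and O4-C9 stands at 25% of its change in bond order. C7-C3 and O4-C9 are about equally far along at the transition state of the nitro-bearing carbon at carbon path.

Now we cross to the other ring. The saddle point there has C7-C9 at 2.02 Å and O4-C3 at 2.28 Å at the transition state of the nitro-bearing carbon at oxygen path. C7-C9 stands at 42% of its change in bond order, and O4-C3 stands at 23% of its change in bond order. C7-C9 is further along than O4-C3 at the transition state of the nitro-bearing carbon at oxygen path.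

Where on the reaction coordinate do the two saddle points stand? The transition state is early in both paths.

We now set the two barriers side by side: the barrier in electronic energy above the separated molecules at ωB97M-V/def2-TZVP//B3LYP-D3(BJ)/def2-SVP in the gas phase of the nitro-bearing carbon at carbon path lies 7.2 kcal/mol below that of the nitro-bearing carbon at oxygen path. In the calculation, the nitro-bearing carbon at carbon path is favoured over the nitro-bearing carbon at oxygen path, of the paths computed.

We turn to the two products. The reaction energy in electronic energy between the separate, relaxed molecules of the two sides at ωB97M-V/def2-TZVP//B3LYP-D3(BJ)/def2-SVP in the gas phase on the nitro-bearing carbon at carbon path, -47.9 kcal/mol, is lower than that on the nitro-bearing carbon at oxygen path, -43.0 kcal/mol.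

A final pair goes on the board: the barrier in electronic energy above the separated molecules at B3LYP-D3(BJ)/def2-SVP in the gas phase on the nitro-bearing carbon at oxygen path, 13.0 kcal/mol, is higher than that on the nitro-bearing carbon at carbon path, 6.1 kcal/mol.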